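The reactant end of the path holds `C[N+:9]([C-:2](c1ccncc1)[CH:8]=[CH2:3])=[CH2:5]`, and here every bond stands as drawn. N9 carries a methyl group and a formal plus charge, and a double bond joins it to C5, a methylene end. The other neighbour of N9 is C2, which bears a formal minus charge and a pyridine ring. C2 also carries a vinyl group: C8 is bonded to C2, and a double bond joins C8 to C3, the second methylene end. Read along the backbone, the atoms run C5, N9, C2, C8, C3, five in a row, with a methylene at each end.

The product is `C[N:9]1[C:2](c2ccncc2)=[CH:8][CH2:3][CH2:5]1`. It holds a five-membered ring with one nitrogen. Going round that ring one meets N9, C2, C8, C3 and C5, and the formal charges are gone. N9 keeps its methyl group and C2 keeps its pyridine ring. Comparing the two drawings, one new bond is needed: C5-C3 forms. N9-C5 drops to a single bond and C8-C3 drops to a single bond. C2-C8 rises to a double bond. The pyridine ring and the methyl group take no part in these changes as drawn. The atoms to follow along the path are plain from this: C5 and C3 have to meet.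

The step drawn here, read from left to right, is a 1,5-electrocyclisation of a C-vinyl azomethine ylide.

To read the path, note that energies are given in electronic energy at B3LYP-D3(BJ)/def2-SVP in the gas phase, unless something else is named, and a barrier is counted from the minimum at the reactant end of the path. Also, by bond order is meant the Wiberg bond order in the IAO basis, by charge the IAO charge.

Look at the gap between C5 and C3, the atoms of the new bond: 2% into the stretch of the path in which the bonds change, the electronic energy at B3LYP-D3(BJ)/def2-SVP in the gas phase stands at 4.6 kcal/mol above the minimum at the reactant end of the path; C5-C3 is 2.73 Å long (bond order 0.19). Where does the transition state lie? The transition state comes at 31% of the stretch of the path in which the bonds change. Judged by how far the bond change has come at the transition state, 31% (under 40% early, over 60% late), the transition state is early; the per cent of the stretch says where it lies on the way, which is another measure. What do C5 and C3 look like at that point? 31% into the stretch of the path in which the bonds change, the electronic energy at B3LYP-D3(BJ)/def2-SVP in the gas phase stands at 8.5 kcal/mol above the minimum at the reactant end of the path; C5-C3 is 2.44 Å long (bond order 0.41). How high is the climb? The calculation gives a barrier of 8.5 kcal/mol in electronic energy above the minimum at the reactant end of the path at B3LYP-D3(BJ)/def2-SVP in the gas phase. Beside it stands a barrier of 7.3 kcal/mol in electronic energy above the minimum at the reactant end of the path at ωB97M-V/def2-TZVP//B3LYP-D3(BJ)/def2-SVP in the gas phase.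

The path has a single stage. Where on the path does C5-C3 reach the middle of its change? C5-C3 is half changed at 45% of the stretch of the path in which the bonds change. Look once more at C5-C3: 96% into the stretch of the path in which the bonds change, the electronic energy at B3LYP-D3(BJ)/def2-SVP in the gas phase stands at 27.7 kcal/mol below the minimum at the reactant end of the path; C5-C3 is 1.75 Å long (bond order 0.95). The point at 96% of that stretch is not the path's end: its energy stands 12.3 kcal/mol above the minimum at the product end of the path. The step has a reaction energy of -40.0 kcal/mol in electronic energy between the minima at the two ends of the path at B3LYP-D3(BJ)/def2-SVP in the gas phase.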